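`Fc1ccc([C:5]#[N+:3][CH2-:2])cc1.c1coc([C:6]#[CH:9])n1>>Fc1ccc([C:5]2=[N:3][CH2:2][CH:9]=[C:6]2c2ncco2)cc1`

`COc1ccc([C:5]#[N+:3][CH2-:2])cc1.c1coc([C:6]#[CH:9])n1>>COc1ccc([C:5]2=[N:3][CH2:2][CH:9]=[C:6]2c2ncco2)cc1`

One class holds both reactions shown: taken from left to right as drawn, either one is a 1,3-dipolar cycloaddition of a nitrile ylide to an alkyne.

The 4-fluorophenyl member and the 4-methoxyphenyl member use the same alkyne on the left-hand side: an oxazole ring that carries a terminal triple bond on the ring carbon between its oxygen and its nitrogen, with C6 bonded to that ring carbon and C9 bearing the hydrogen. Beside it stands the nitrile ylide, a chain of three atoms: C5 bears the aryl group and is triple-bonded to N3, N3 has the formal positive charge, and C2 is a methylene end with the formal negative charge. On the right-hand side of each reaction there is one molecule, with no formal charges: a five-membered ring of C5, N3, C2, C9 and C6, with the oxazole ring on C6 and the aryl group on C5. Two bonds are new, C5-C6 and C2-C9. No bond between two atoms is gone outright. C6-C9, a triple bond on the left, is a double bond on the right, and the carbon-nitrogen triple bond of the ylide is a double bond in the ring as well. The one group that changes is the aryl group on C5, on both sides an atom whose bonds change: a 4-fluorophenyl group in the one member, a 4-methoxyphenyl group in the other. Within that group, the fluorine or the methoxy group stands further off, on the ring carbon opposite the one bonded to C5.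

The reaction energies compared are electronic ones, for the gas phase; right-hand side less left-hand side, taken between the separate, relaxed molecules of the two sides: that is either member's reaction energy; structures are not part of the comparison: reactants and products are those optimised at B3LYP-D3(BJ)/def2-SVP for both levels; reaction energies are ranked with their signs, the more negative being the lower, and not ranked at 1.0 kcal/mol or less apart.

The 4-fluorophenyl member has a reaction energy of -95.0 kcal/mol at B3LYP-D3(BJ)/def2-SVP, the 4-methoxyphenyl member one of -93.3 kcal/mol, so that the 4-fluorophenyl member lies 1.7 kcal/mol lower.

At ωB97M-V/def2-TZVP the 4-fluorophenyl member shows a reaction energy of -96.9 kcal/mol, the 4-methoxyphenyl member one of -97.5 kcal/mol; the two differ by 0.6 kcal/mol: too close to call.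

On paper, the 4-methoxyphenyl member's reaction forwards and the 4-fluorophenyl member's backwards add up to an exchange, whose energy is the 4-methoxyphenyl member's reaction energy less the 4-fluorophenyl member's.

Between B3LYP-D3(BJ)/def2-SVP and ωB97M-V/def2-TZVP the shifts in reaction energy are -1.9 kcal/mol for the 4-fluorophenyl member, -4.2 kcal/mol for the 4-methoxyphenyl member; the difference was +1.7 kcal/mol and becomes -0.6 kcal/mol: a change of 2.3 kcal/mol.

For this class the count runs over 175 pairs, which draw on 187 reactions: the median sizes are 2.7 kcal/mol for the shift of a reaction energy and 0.3 kcal/mol for the change of a difference; in eight pairs out of ten the change stays at 0.8 kcal/mol or less; ranking is possible at B3LYP-D3(BJ)/def2-SVP for 99 pairs: at ωB97M-V/def2-TZVP the ranking comes out the same in 86, opposite in none, too close to call in 13; this pair is part of that count.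

In the case of one more pair from this class, carry the difference at B3LYP-D3(BJ)/def2-SVP over unchanged; eight times out of ten the difference at ωB97M-V/def2-TZVP lies within 0.8 kcal/mol of that; in 86 of the 99 ranked pairs the lower member stays the same; one reaction energy alone shifts by 2.7 kcal/mol in the median, at least double the 0.3 kcal/mol of a difference; the accuracy of either level is not what these counts test.

The rule, applied to this pair, misses by 2.3 kcal/mol, outside the 0.8 kcal/mol allowed; at B3LYP-D3(BJ)/def2-SVP the lower reaction energy belongs to the 4-fluorophenyl member; at ωB97M-V/def2-TZVP the call is too close.

How often such an estimate holds was counted on some computed cases of the class; for further cases it may hold less often.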